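The forecaster had the drawn structures, the list of bonds that change, the level and the medium. It had no energy, no length and no bond order from any calculation. The reactant is `C=CC(C)(C)OO`, with labels `C=[CH:3][C:7](C)(C)[O:1][OH:5]`. In it the quaternary carbon C7 carries two methyl groups, the vinyl carbon C3 and the oxygen O1, and O1 is bonded to O5, which bears H5. The products are `CC(C)=[O+][O-]` and `C=C`.

What has to happen can be read off the drawing. C3-H5 forms, O5-H5 breaks and C7-C3 breaks, and C7-O1 rises to a double bond. The product that keeps C7 is drawn with a formal positive charge on O1 and a formal negative charge on O5.

How would the hydrogen get across? The forecaster reasoned that the cycle of reacting atoms is small and that the hydrogen would have to travel through a bent arrangement. It expected this to make the transfer costly in energy.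

What of the two ends of the path? The forecaster judged that the charge-separated product would be high in energy. It reasoned that the two bonds given up would not be repaid by the new bond to hydrogen and the new pi bond. From this it expected a transition state that looks like the products, with H5 closer to C3 than to O5. It guessed a barrier above what an ordinary hydrogen transfer would need.

Where does H5 stand at the saddle point? The geometry comes before any energy. At the start of the path the optimised structure has O5-H5 measuring 0.97 Å at the reactant end of the path and C7-C3 measuring 1.52 Å. The forming bond is taken next, and the saddle point shows C3-H5 measuring 1.22 Å at the transition state. On this length, the forecast of 1.28 Å for C3-H5 was 0.06 Å too long, which counts as a hit. For reference, the ethylene that leaves has C3-H5 measuring 1.10 Å at the product end of the path.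

The bond that H5 gives up is the other side of the same question. The saddle point has O5-H5 measuring 1.48 Å at the transition state. The forecast of 1.32 Å for O5-H5 was 0.16 Å too short. The carbon-carbon bond is stretched as well, with C7-C3 measuring 2.00 Å.

Which motion carries the system over the top? The saddle point has a single imaginary frequency of 693i cm-1. In that mode, of the stretching of the three forming and breaking bonds in the imaginary mode, O5-H5 makes up 58%, and of the stretching of the three forming and breaking bonds in the imaginary mode, C3-H5 makes up 28%. For the remaining bond, of the stretching of the three forming and breaking bonds in the imaginary mode, C7-C3 makes up 13%.

How far have the bonds changed? A convention is needed here: the charges are IAO charges and the bond orders are of Wiberg's kind, in the IAO basis, at B3LYP-D3(BJ)/def2-SVP. The hydrogen is held by a C3-H5 bond order of 0.64 at the transition state and an O5-H5 bond order of 0.27. Counted as progress, C3-H5 has covered 68% of the way to its product bond order, and O5-H5 has covered 70% of the way to its product bond order. For the bond between the two carbons, C7-C3 has covered 54% of the way to its product bond order. The bond from C7 to O1 shows a C7-O1 bond order of 1.19. Over the set, on average the three forming and breaking bonds stand at 64% of their change in bond order. As to the place of the saddle point on the path, the blind forecast that the transition state would be late holds: the transition state is late.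

Does charge move with the hydrogen? H5 goes from 0.35 e on H5 at the reactant end of the path to 0.20 e on H5 at the transition state. The carbon that receives it goes from -0.14 e on C3 at the reactant end of the path to -0.28 e on C3 at the transition state.

How high is the pass? The energies need their convention too: unless something else is named, an energy here is an electronic energy at ωB97M-V/def2-TZVP on geometries from B3LYP-D3(BJ)/def2-SVP in the gas phase, and a barrier is counted from the minimum at the reactant end of the path. The two ends of the path are separated by a reaction energy of 38.6 kcal/mol in electronic energy between the minima at the two ends of the path at ωB97M-V/def2-TZVP//B3LYP-D3(BJ)/def2-SVP in the gas phase. The method that supplied the geometries yields a barrier in electronic energy above the minimum at the reactant end of the path at B3LYP-D3(BJ)/def2-SVP in the gas phase that comes to 55.5 kcal/mol. A second functional on the same structures yields a barrier in electronic energy above the minimum at the reactant end of the path at M06-2X/def2-TZVP//B3LYP-D3(BJ)/def2-SVP in the gas phase that comes to 64.9 kcal/mol. The reference method yields a barrier in electronic energy above the minimum at the reactant end of the path at ωB97M-V/def2-TZVP//B3LYP-D3(BJ)/def2-SVP in the gas phase that comes to 63.8 kcal/mol. Against that number, the blind forecast of 48.0 kcal/mol for the barrier in electronic energy above the minimum at the reactant end of the path at ωB97M-V/def2-TZVP//B3LYP-D3(BJ)/def2-SVP in the gas phase was 15.8 kcal/mol too low.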